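The bonds that have to be made and broken go by the atom labels of the reaction as drawn, `CC/[CH:2]=[N+:1](\C)[CH2-:6].C[CH:5]=[CH2:8]>>CC[C@H:2]1[N:1](C)[CH2:6][CH2:8][C@H:5]1C`. As drawn, from left to right, this step is a 1,3-dipolar cycloaddition of an azomethine ylide to an alkene. The left side holds two molecules. The azomethine ylide is an open chain of three atoms, C2, N1 and C6: C2 is doubly bonded to N1, which carries the formal positive charge, and C6 is a methylene end with the formal negative charge. An ethyl group sits on C2 and a methyl group on N1. The alkene is propene, with the double bond C5-C8, a methyl group on C5, and C8 as its methylene end. The right side holds one molecule, a neutral pyrrolidine, a saturated ring of five atoms. Two bonds are new there: C2-C5 and C6-C8. C2-N1 drops to a single bond, and C5-C8 drops to a single bond. Neither formal charge remains on N1 or C6. C2 and C5 are stereocentres in the product, each drawn with a defined configuration. For both reaction energies the reactant side's energy is taken off the product side's: a difference between the separate, relaxed molecules of the two sides; a single level serves throughout, B3LYP-D3(BJ)/def2-SVP in the gas phase, for geometries and harmonic frequencies too; in this class two molecules become one; 298.15 K, every species an ideal gas at 1 atm. This step has an electronic reaction energy of -71.1 kcal/mol; in free energy it stands at -51.1 kcal/mol: a correction of +20.0 kcal/mol. By itself the entropy term is +15.5 kcal/mol: of two molecules' translation and rotation only one molecule's is left in the product; the rest of the correction, +4.5 kcal/mol, is zero-point energy and thermal enthalpy. Whatever the class, over 22,021 computed steps in which two molecules become one, the largest with 28 non-hydrogen atoms, the median correction is +18.1 kcal/mol, four in five from +16.1 kcal/mol to +19.7 kcal/mol; where no class is known, add 18.1 kcal/mol to the electronic reaction energy and keep a margin of 2.0 kcal/mol. That count is mostly of cycloadditions, though, and a whole class of any kind can lie outside its margin, often at about 15 kcal/mol. In this class by itself 449 steps are counted: a median correction of +18.7 kcal/mol, with four in five from +17.6 kcal/mol to +19.7 kcal/mol; the step told here stands over that range. Knowing the class sharpens the estimate: add 18.7 kcal/mol to the electronic reaction energy of a further step to reach the one in free energy, margin 1.1 kcal/mol (how far that range reaches from its median); it is the correction's spread that the margin measures: how accurate the reaction energy is at this level is another matter. For this step the coarser estimate is -53.0 kcal/mol, the computed value -51.1 kcal/mol: 1.9 kcal/mol away, inside the coarser rule's margin of 2.0 kcal/mol. With the class known, -71.1 kcal/mol plus 18.7 kcal/mol comes to -52.4 kcal/mol, which leaves 1.3 kcal/mol to the computed -51.1 kcal/mol, outside the class's margin of 1.1 kcal/mol; on this step the class's rule is the closer of the two.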